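The trifluoromethoxy member: `CO[C:2]([O:5][CH2:3][C:6](OC(F)(F)F)=[CH2:1])=[CH2:7]>>CO[C:2](=[O:5])[CH2:7][CH2:1][C:6](OC(F)(F)F)=[CH2:3]`. The dimethylcarbamoyl member: `CO[C:2](=[CH2:7])[O:5][CH2:3][C:6](C(=O)N(C)C)=[CH2:1]>>CO[C:2]([CH2:7][CH2:1][C:6](C(=O)N(C)C)=[CH2:3])=[O:5]`.

As drawn, from left to right, either reaction is a Claisen-type [3,3]-sigmatropic rearrangement of an allyl vinyl or allyl aryl ether, sulfide or amine.

Both reactions use the same six-atom chain: C7, C2, O5, C3, C6, C1. C7 is a methylene end, double-bonded to C2. C2 also carries a methoxy group and O5. O5 is joined to the methylene carbon C3, C3 is joined to C6, and C6 is double-bonded to the methylene end C1. In both reactions, C7-C1 forms and O5-C3 breaks. In the drawing, C2-O5 and C3-C6 each rise to a double bond, while C7-C2 and C6-C1 each drop to a single bond.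

The one group changed is the one on C6. The trifluoromethoxy member has an oxygen on C6 that bears a trifluoromethyl group; the dimethylcarbamoyl member has a carbonyl carbon on C6 that bears a dimethylamino group. C6 is neither end of the bond that forms nor of the bond that breaks: it stands next to C1, an end of the new bond, and next to C3, an end of the broken one.

Each product is a methyl ester with C2 as its carbonyl carbon and O5 as its carbonyl oxygen. C2 is bonded to C7, C7 to C1 and C1 to C6, which still carries its group and is double-bonded to the methylene end C3.

Both members' barriers are counted from the reactant at its lowest located minimum; a gap is called only where it is larger than 1.0 kcal/mol; one set of geometries, from the gas phase, serves both media; every barrier below is an electronic energy at B3LYP-D3(BJ)/def2-SVP.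

In the gas phase one finds a barrier of 22.0 kcal/mol for the trifluoromethoxy member and of 18.0 kcal/mol for the dimethylcarbamoyl member: the two lie 4.0 kcal/mol apart, and the dimethylcarbamoyl member has the lower barrier.

The trifluoromethoxy member's barrier stands at 21.4 kcal/mol and the dimethylcarbamoyl member's at 17.8 kcal/mol in a conductor-like polarizable continuum model of acetonitrile: the two lie 3.6 kcal/mol apart, and the dimethylcarbamoyl member has the lower barrier.

Going from the gas phase to the conductor-like model of acetonitrile, the barrier of the trifluoromethoxy member moves by -0.6 kcal/mol, that of the dimethylcarbamoyl member by -0.2 kcal/mol: the gap (the dimethylcarbamoyl member's barrier less the trifluoromethoxy member's) goes from -4.0 kcal/mol to -3.6 kcal/mol and so moves by 0.4 kcal/mol.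

For the 1,479 pairs counted in this class, which 1,517 reactions make up, the sizes of the moves have these medians: 1.3 kcal/mol for a barrier, 0.4 kcal/mol for a gap; for eight of ten gaps the move is 1.0 kcal/mol or less; 855 of the pairs have a gap that is called in the gas phase: in the conductor-like model of acetonitrile the order is kept in 730 of these, turned round in 1 and too close to call in 124; the count takes in this pair too.

Turning to a further pair of the class, carry the gap over from the gas phase to the conductor-like model of acetonitrile unchanged and allow 1.0 kcal/mol, which covers eight cases of ten; a single barrier is another matter: its median move, 1.3 kcal/mol, is at least twice the gap's, 0.4 kcal/mol; these numbers are on the change of medium alone, not on how true the continuum model is.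

This pair's own move of the gap, 0.4 kcal/mol, lies within the 1.0 kcal/mol that covers eight cases of ten; the order of the two holds, with the dimethylcarbamoyl member the lower in the gas phase as in the conductor-like model of acetonitrile.

How often such an estimate holds was counted on some computed cases of the class; for further cases it may hold less often.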